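`CO/[CH:7]=[CH:9]/[CH:8]=[CH2:4].COC(=O)[C:2]#[C:5]C`

The ring to watch at the saddle point holds six carbons, C4, C8, C9 and C7 from the open chain and C2 and C5 from the triple bond, in the step `CO/[CH:7]=[CH:9]/[CH:8]=[CH2:4].COC(=O)[C:2]#[C:5]C>>COC(=O)[C:2]1=[C:5](C)[C@@H:7](OC)[CH:9]=[CH:8][CH2:4]1`. Read the substituents off the drawing. The chain carries a methoxy group on C7 and ends in a bare methylene at C4. The alkyne carries the ester group on C2 and a methyl group on C5. Now the bonds. C4-C2 forms and C7-C5 forms, and these two bonds close the ring of the product. Along the chain, C8-C9 rises to a double bond, while C4-C8 drops to a single bond and C9-C7 drops to a single bond. The triple bond C2-C5 ends up as a double bond in the product.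

The step drawn here, read from left to right, is a Diels-Alder reaction with an alkyne as the dienophile. Turning an acyl group about its bond to the alkyne carbon can give more than one saddle point, and only one of them is given here, so its barrier is not shown to be the lowest; in a check of twelve reactions of ester and ketone alkynes (b3lyp-d3bj with def2-svp, three starts each, one group turned) two or three were found, the next about as high as the lowest on ten.

A synthetic chemist who meets a barrier in a paper has two plain questions about this saddle point. How high is the climb at the level where the structures were found? And how far does that number differ at other levels?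

The saddle point and the minima on both sides were optimised at B3LYP-D3(BJ)/def2-SVP, and every other level here is a single point on those structures. Unless something else is named, an energy here is an electronic energy at B3LYP-D3(BJ)/def2-SVP in the gas phase and a barrier is counted from the separated molecules. The calculation gives a barrier of 15.8 kcal/mol in electronic energy above the separated molecules at B3LYP-D3(BJ)/def2-SVP in the gas phase. The overall step comes out with a reaction energy that comes to -60.4 kcal/mol in electronic energy between the separate, relaxed molecules of the two sides at B3LYP-D3(BJ)/def2-SVP in the gas phase.

Take the basis set alone next, with the method left as it was. The single point at B3LYP-D3(BJ)/def2-TZVP brings a barrier of 19.4 kcal/mol in electronic energy above the separated molecules at B3LYP-D3(BJ)/def2-TZVP//B3LYP-D3(BJ)/def2-SVP in the gas phase. For the overall step it brings a reaction energy that comes to -51.8 kcal/mol in electronic energy between the separate, relaxed molecules of the two sides at B3LYP-D3(BJ)/def2-TZVP//B3LYP-D3(BJ)/def2-SVP in the gas phase. With B3LYP-D3(BJ)/def2-SVP as the reference, B3LYP-D3(BJ)/def2-TZVP//B3LYP-D3(BJ)/def2-SVP gives a barrier, counted from the separated molecules, that is 3.6 kcal/mol higher, in electronic energy in the gas phase.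

Now the basis set of the starting level stays and the functional is swapped. The single point at PBE0-D3(BJ)/def2-SVP reports a barrier of 14.4 kcal/mol in electronic energy above the separated molecules at PBE0-D3(BJ)/def2-SVP//B3LYP-D3(BJ)/def2-SVP in the gas phase. Its figure for the overall step is a reaction energy that comes to -69.6 kcal/mol in electronic energy between the separate, relaxed molecules of the two sides at PBE0-D3(BJ)/def2-SVP//B3LYP-D3(BJ)/def2-SVP in the gas phase. With B3LYP-D3(BJ)/def2-SVP as the reference, PBE0-D3(BJ)/def2-SVP//B3LYP-D3(BJ)/def2-SVP gives a barrier, counted from the separated molecules, that is 1.4 kcal/mol lower, in electronic energy in the gas phase.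

Two further functionals remain, each with the basis set of the second level above. The single point at M06-2X/def2-TZVP reports a barrier of 21.6 kcal/mol in electronic energy above the separated molecules at M06-2X/def2-TZVP//B3LYP-D3(BJ)/def2-SVP in the gas phase. Its figure for the overall step is a reaction energy that comes to -56.3 kcal/mol in electronic energy between the separate, relaxed molecules of the two sides at M06-2X/def2-TZVP//B3LYP-D3(BJ)/def2-SVP in the gas phase. With B3LYP-D3(BJ)/def2-SVP as the reference, M06-2X/def2-TZVP//B3LYP-D3(BJ)/def2-SVP gives a barrier, counted from the separated molecules, that is 5.8 kcal/mol higher, in electronic energy in the gas phase.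

The last single point is the one at ωB97X-D/def2-TZVP, which reports a barrier of 23.6 kcal/mol in electronic energy above the separated molecules at ωB97X-D/def2-TZVP//B3LYP-D3(BJ)/def2-SVP in the gas phase. Its figure for the overall step is a reaction energy that comes to -57.5 kcal/mol in electronic energy between the separate, relaxed molecules of the two sides at ωB97X-D/def2-TZVP//B3LYP-D3(BJ)/def2-SVP in the gas phase. With B3LYP-D3(BJ)/def2-SVP as the reference, ωB97X-D/def2-TZVP//B3LYP-D3(BJ)/def2-SVP gives a barrier, counted from the separated molecules, that is 7.8 kcal/mol higher, in electronic energy in the gas phase.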